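Here is the drawing, as a bench chemist would read it: `n1c(c[c:4]c(c1)N(C[CH:5]=[CH2:2])C(=O)c1cc(ccc1C)C(=O)NCC1CCCCC1)N>>Nc1ncc2N(C(c3c(C)ccc(C(=O)NCC4CCCCC4)c3)=O)C[C@H:5]([c:4]2c1)[CH2:2]`. In the reactant, C4 is a carbon of the aminopyridine ring that carries the unpaired electron, and it sits right next to the ring carbon bearing the amide nitrogen. That nitrogen also carries the aroyl group and an allyl group. C5 is the inner alkene carbon of the allyl group, joined through a methylene group to the nitrogen, and C2 is the terminal alkene carbon. Between reactant and product, C5-C4 forms and C2-C5 becomes a single bond. The product has its unpaired electron on C2.

In kind, the step is a five-membered ring closure by an aryl radical onto an allyl group.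

The forecaster reasoned that the radical at C4 would be very reactive. It expected a strongly exothermic closure with an early transition state. The forecaster thought the alkene would have to twist out of the ring plane to reach the radical orbital. It reasoned that freezing the rotations of the allyl arm would add to the electronic barrier in free energy. The forecaster assumed a long separation for the new bond. It expected the ring constraint to pull C5 and C4 slightly closer.

Now the structures. The reactant alkene has C2-C5 at 1.32 Å in the path's first minimum. The saddle point shows C5-C4 measuring 2.35 Å in the transition structure, alongside C2-C5 at 1.34 Å at the saddle point. For the new bond, the forecast of 2.28 Å for C5-C4 turned out 0.07 Å too short. The product carries a C5-C4 distance of 1.51 Å at the path's end, alongside C2-C5 at 1.48 Å at the product end.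

How high is the step?

Both geometries and energies are those of the neural network potential OrbMol v2. The measure is gas-phase free energy (low modes after Grimme, 1 atm and 298 K), from the minimum on the reactant side. The calculation yields a barrier that comes to 2.6 kcal/mol. The blind guess of 6.5 kcal/mol for the barrier turned out 3.9 kcal/mol too high. The whole step comes out with a reaction energy of -34.6 kcal/mol between the minima at either end. The path was followed from a single starting conformer. The potential approximates ωB97M-V in def2-TZVPD.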